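A: The step is `C[C:7]1=[CH:1][CH2:9][C:3](c2cccc(F)c2)=[CH:8][CH2:10]1>>C[c:7]1[cH:1][cH:9][c:3](-c2cccc(F)c2)[cH:8][cH:10]1.[H][H]`. H9-H10 has to form; H9-C9 and C10-H10 break.

B: Where do those two hydrogens stand?

A: H9 is on C9 and H10 on C10, the two methylene carbons opposite each other in the six-membered ring. C1 and C7 link them along one side, C3 and C8 along the other. The methyl group is on C7, the fluorophenyl group on C3.

B: And the rest of the ring?

A: C1-C7 and C8-C3 are drawn double in the diene; C9-C1, C9-C3, C7-C10 and C10-C8 are drawn single. Each of them belongs to the benzene ring of the product.

The step drawn here, read from left to right, is a loss of dihydrogen from a cyclohexa-1,4-diene to an arene.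

B: Which structures carry the energies?

A: The saddle point and the minima on both sides were optimised at B3LYP-D3(BJ)/def2-SVP. Every other level here is a single point on those structures.

B: What is open, then? How high is the saddle point above the diene, what does the reaction energy come to, and how far do the numbers differ from level to level?

A: Start with the level of the optimisation. Energies are given in electronic energy at B3LYP-D3(BJ)/def2-SVP in the gas phase, unless something else is named, and a barrier is counted from the reactant at its lowest located minimum. The calculation gives a barrier in electronic energy above the reactant at its lowest located minimum at B3LYP-D3(BJ)/def2-SVP in the gas phase that comes to 46.5 kcal/mol. Beside it stands a -0.3 kcal/mol reaction energy in electronic energy between the separate, relaxed molecules of the two sides at B3LYP-D3(BJ)/def2-SVP in the gas phase.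

B: And with the basis set changed, B3LYP-D3(BJ)/def2-TZVP?

A: Here the step has a barrier in electronic energy above the reactant at its lowest located minimum at B3LYP-D3(BJ)/def2-TZVP//B3LYP-D3(BJ)/def2-SVP in the gas phase that comes to 46.8 kcal/mol. Going from B3LYP-D3(BJ)/def2-SVP to B3LYP-D3(BJ)/def2-TZVP//B3LYP-D3(BJ)/def2-SVP, in electronic energy in the gas phase, moves the barrier, counted from the reactant at its lowest located minimum, by 0.3 kcal/mol, which counts as about the same. It comes with a -2.4 kcal/mol reaction energy in electronic energy between the separate, relaxed molecules of the two sides at B3LYP-D3(BJ)/def2-TZVP//B3LYP-D3(BJ)/def2-SVP in the gas phase.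

B: Now the next name, M06-2X/6-31G(d).

A: That single point yields a barrier in electronic energy above the reactant at its lowest located minimum at M06-2X/6-31G(d)//B3LYP-D3(BJ)/def2-SVP in the gas phase that comes to 52.2 kcal/mol. Going from B3LYP-D3(BJ)/def2-SVP to M06-2X/6-31G(d)//B3LYP-D3(BJ)/def2-SVP, in electronic energy in the gas phase, raises the barrier, counted from the reactant at its lowest located minimum, by 5.8 kcal/mol. The two sides stand at a 2.5 kcal/mol reaction energy in electronic energy between the separate, relaxed molecules of the two sides at M06-2X/6-31G(d)//B3LYP-D3(BJ)/def2-SVP in the gas phase.

B: What about the same name with its basis set changed, M06-2X/def2-TZVP?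

A: There the calculation has a barrier in electronic energy above the reactant at its lowest located minimum at M06-2X/def2-TZVP//B3LYP-D3(BJ)/def2-SVP in the gas phase that comes to 51.0 kcal/mol. Going from B3LYP-D3(BJ)/def2-SVP to M06-2X/def2-TZVP//B3LYP-D3(BJ)/def2-SVP, in electronic energy in the gas phase, raises the barrier, counted from the reactant at its lowest located minimum, by 4.5 kcal/mol. Beside it stands a 0.8 kcal/mol reaction energy in electronic energy between the separate, relaxed molecules of the two sides at M06-2X/def2-TZVP//B3LYP-D3(BJ)/def2-SVP in the gas phase.

B: One name remains, ωB97X-D/def2-SVP. What does it give?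

A: It gives a barrier in electronic energy above the reactant at its lowest located minimum at ωB97X-D/def2-SVP//B3LYP-D3(BJ)/def2-SVP in the gas phase that comes to 51.4 kcal/mol, and with it a 4.2 kcal/mol reaction energy in electronic energy between the separate, relaxed molecules of the two sides at ωB97X-D/def2-SVP//B3LYP-D3(BJ)/def2-SVP in the gas phase. Going from B3LYP-D3(BJ)/def2-SVP to ωB97X-D/def2-SVP//B3LYP-D3(BJ)/def2-SVP, in electronic energy in the gas phase, raises the barrier, counted from the reactant at its lowest located minimum, by 5.0 kcal/mol.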